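`C[C:3](=O)[CH:5](O)/[C:1](N)=[CH:7]\C`

Look first at what hangs on the atoms that matter. C5 carries a hydroxyl group and a hydrogen, and it is bonded to C3, the carbonyl carbon of an acetyl group. Beside C5 stands C1, which carries an amino group and is double-bonded to C7. C7 carries a methyl group and a hydrogen. The reaction as drawn is `C[C:3](=O)[CH:5](O)/[C:1](N)=[CH:7]\C>>C[C:3](=O)[CH:7](C)/[C:1](N)=[CH:5]\O`. Read the two sides against each other and the acetyl group has moved from C5 to C7, crossing C1. C3-C7 forms and C5-C3 breaks. C5-C1 rises to a double bond, and C1-C7 drops to a single bond. The hydroxyl group stays on C5, the amino group on C1 and the methyl group on C7. On the right-hand side C5 is a double-bond carbon carrying the hydroxyl group, and C7 is a saturated carbon holding both the methyl and the acetyl group. For what follows, by bond order is meant the Wiberg bond order in the IAO basis, by charge the IAO charge.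

The forecaster reasoned that the amino group would push electron density toward C7, and that the acyl carbon C3 would be taken up there. It pictured a migration through a ring of four atoms with C3 bridging C5 and C7. A plain shift of this sort should be electronically disfavoured, but the oxygen lone pair and the carbonyl pi system of the acyl group should soften that. The forecaster judged the barrier from these two opposing effects. The forecaster argued that the hydroxyl group on C5 and the amino group on C1 would stabilise negative character at C5 as C5-C3 loosened. It expected C5-C3 to be broken further than C3-C7 was formed at the transition state. It expected a single stage with no intermediate. The forecaster assumed that the two ends of the path would lie close in energy, and it expected the transition state to sit near the middle.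

Now for the calculation. For the numbers, energies are given in electronic energy at B3LYP-D3(BJ)/def2-SVP in the gas phase, unless something else is named, and a barrier is counted from the minimum at the reactant end of the path. The two bonds to keep an eye on are C3-C7, the new one, and C5-C3, the old one. At 25% of the stretch of the path in which the bonds change the electronic energy at B3LYP-D3(BJ)/def2-SVP in the gas phase is 32.6 kcal/mol above the minimum at the reactant end of the path, with C3-C7 at 2.13 Å (bond order 0.26), C5-C3 at 1.60 Å (0.86).

Where does the transition state lie? The transition state comes at 48% of the stretch of the path in which the bonds change. The blind forecast that the transition state would be central holds: judged by how far the bond changes have come, the transition state is central.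

How high is the top of the climb? The calculation gives a 44.8 kcal/mol barrier in electronic energy above the minimum at the reactant end of the path at B3LYP-D3(BJ)/def2-SVP in the gas phase. Beside it stands a 47.1 kcal/mol barrier in electronic energy above the minimum at the reactant end of the path at ωB97M-V/def2-TZVP//B3LYP-D3(BJ)/def2-SVP in the gas phase. The blind forecast of 34.0 kcal/mol for the barrier in electronic energy above the minimum at the reactant end of the path at B3LYP-D3(BJ)/def2-SVP in the gas phase was 10.8 kcal/mol too low.

Do C3-C7 and C5-C3 change together or one after the other? C3-C7 is half changed at 40% of the stretch of the path in which the bonds change, and C5-C3 is half changed at 58% of that stretch. For the sequence, the blind forecast that C5-C3 would change before C3-C7 along the path does not hold: along the path C5-C3 lags behind C3-C7. The forecast that the path would run in one stage holds: the path runs in one stage.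

Then C3-C7 and C5-C3 once more. At 98% of the stretch of the path in which the bonds change the electronic energy at B3LYP-D3(BJ)/def2-SVP in the gas phase is 12.6 kcal/mol above the minimum at the reactant end of the path, with C3-C7 at 1.53 Å (bond order 0.94), C5-C3 at 2.48 Å (0.09). The point at 98% of that stretch is not the path's end: its energy stands 12.7 kcal/mol above the minimum at the product end of the path. The step has a reaction energy in electronic energy between the minima at the two ends of the path at B3LYP-D3(BJ)/def2-SVP in the gas phase that comes to -0.1 kcal/mol.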